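The left side is `N#CCC[S:3][O:8][CH2:5][C:6]#[CH:4]`. Here S3 carries a two-carbon chain ending in a cyano group and has O8 as its second neighbour; O8 is bonded to the methylene carbon C5, and C5 to the alkyne carbon C6, whose triple-bond partner C4 is terminal and bears one hydrogen. The right side is `N#CCC[S@:3]([CH:4]=[C:6]=[CH2:5])=[O:8]`. As drawn, from left to right, this step is a [2,3]-sigmatropic rearrangement of a propargylic sulfenate to an allenyl sulfoxide. New on the product side is C4-S3, joining the terminal alkyne carbon to sulfur. Gone is C5-O8, and O8 has S3 as its one neighbour. O8-S3 rises to a double bond. C6-C5 rises to a double bond. C4-C6, a triple bond on the left, drops to a double bond, and C4, C6 and C5 make up an allene with C6 at its centre. C5 is a methylene end, and C4 bears one hydrogen and S3. Sulfur in the product has three neighbours, the chain, O8 and C4, and is drawn with one defined configuration. The geometries come from B3LYP-D3(BJ)/def2-SVP and stay the same at both levels; each reaction energy is taken between the reactant and the product, each at its lowest located minimum; the energies are electronic, in the gas phase. At B3LYP-D3(BJ)/def2-SVP this step's reaction energy is 4.4 kcal/mol; at ωB97M-V/def2-TZVP it is -3.9 kcal/mol: a shift of -8.3 kcal/mol; so the reaction energy changes sign with the level. Over 89 counted steps of this class, the shift has its median at -7.8 kcal/mol; -9.2 kcal/mol to -6.7 kcal/mol holds eight of ten; this step, one of those counted, lies inside that span. With a further step of this class in hand, take 7.8 kcal/mol off the value at B3LYP-D3(BJ)/def2-SVP, and the result estimates that step's reaction energy at ωB97M-V/def2-TZVP, usually to within 1.4 kcal/mol, that span's farthest reach from its median; that margin is on the change of level alone. This step by the rule: 4.4 kcal/mol less 7.8 kcal/mol comes to -3.4 kcal/mol, against -3.9 kcal/mol at ωB97M-V/def2-TZVP, a gap of 0.5 kcal/mol, inside the margin.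

How often such an estimate holds was counted on some computed cases of the class; for further cases it may hold less often.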